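`C[N:5](C)C.C/C=C/[CH2:4][Br:7]`

The nitrogen N5 carries three methyl groups. The carbon C4 is a methylene that holds the bromine Br7 and sits right next to a trans carbon-carbon double bond, whose far end bears a methyl group. The reaction as drawn is `C[N:5](C)C.C/C=C/[CH2:4][Br:7]>>C/C=C/[CH2:4][N+:5](C)(C)C.[Br-:7]`. The step drawn here, read from left to right, is a Menshutkin reaction (an amine with an alkyl halide). N5-C4 forms and C4-Br7 breaks. Bromine leaves as bromide, and N5 ends up with a formal positive charge.

From the structures alone the forecaster reasoned that the nitrogen lone pair would attack C4 from the side opposite the bromine. It expected the double bond next to C4 to help carry the positive charge building at that carbon, and the forecaster reasoned that the barrier would be lower than for a plain primary alkyl bromide. Bromide should be a good leaving group. The forecaster assumed that both bond changes would run through a single arrangement at C4, and it pictured one continuous stage with one transition state. Charge separation should develop as bromide departs, so the forecaster concluded that the breaking of the carbon-bromine bond would run ahead of the making of the carbon-nitrogen bond. The transition state should sit in the middle of the path.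

For the numbers, the level is B3LYP-D3(BJ)/ma-def2-SVP (with p functions on hydrogen) in a conductor-like polarizable continuum model of acetonitrile and the energies are given in electronic energy, unless something else is named; a barrier is counted from the complex of the two partners; the geometries were optimised in that medium too. The bond orders are of Wiberg's kind, in the IAO basis and the charges are IAO charges. Watch N5-C4 and C4-Br7 in the calculation, where at 1% of the stretch of the path in which the bonds change the electronic energy at B3LYP-D3(BJ)/ma-def2-SVP (with p functions on hydrogen) in a conductor-like polarizable continuum model of acetonitrile is 0.6 kcal/mol above the complex of the two partners, with N5-C4 at 2.83 Å (bond order 0.03), C4-Br7 at 2.09 Å (0.83).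

Where does the transition state lie? The transition state comes at 33% of the stretch of the path in which the bonds change. For N5-C4 and C4-Br7 at that saddle point, at 33% of the stretch of the path in which the bonds change the electronic energy at B3LYP-D3(BJ)/ma-def2-SVP (with p functions on hydrogen) in a conductor-like polarizable continuum model of acetonitrile is 3.0 kcal/mol above the complex of the two partners, with N5-C4 at 2.51 Å (bond order 0.16), C4-Br7 at 2.41 Å (0.52). The climb comes out as a barrier in electronic energy above the complex of the two partners at ωB97M-V/def2-TZVP//B3LYP-D3(BJ)/ma-def2-SVP (with p functions on hydrogen) in a conductor-like polarizable continuum model of acetonitrile that comes to 9.3 kcal/mol. Set beside it stands a barrier in electronic energy above the complex of the two partners at B3LYP-D3(BJ)/ma-def2-SVP (with p functions on hydrogen) in a conductor-like polarizable continuum model of acetonitrile that comes to 3.0 kcal/mol. The blind forecast of 15.0 kcal/mol for the barrier in electronic energy above the complex of the two partners at B3LYP-D3(BJ)/ma-def2-SVP (with p functions on hydrogen) in a conductor-like polarizable continuum model of acetonitrile came out 12.0 kcal/mol too high. On the position of the saddle point, the blind forecast that the transition state would be central does not hold: judged by how far the bond changes have come at the transition state, 30% on average (under 40% early, over 60% late), the transition state is early; the per cent of the stretch says where it lies on the way, which is another measure.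

Where does each bond reach the midpoint of its change? C4-Br7 reaches half of its change at 38% of the stretch of the path in which the bonds change, and N5-C4 reaches half of its change at 63% of that stretch. As to the sequence of the two bonds, the blind forecast that C4-Br7 would change before N5-C4 along the path has the numbers leaning in its favour: they put C4-Br7 ahead, though not by enough on every measure for a firm call. The forecast that the path would run in one stage holds: along the path the bonds change in one stage.

At 33% of the stretch of the path in which the bonds change the path is not yet at its end: the energy there lies 32.9 kcal/mol above the minimum at the product end of the path. The calculation gives a reaction energy of -29.9 kcal/mol in electronic energy between the minima at the two ends of the path at B3LYP-D3(BJ)/ma-def2-SVP (with p functions on hydrogen) in a conductor-like polarizable continuum model of acetonitrile.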